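`Cl[c:3]1o[cH:9][cH:1][cH:2]1.F[B-](F)(F)/[O+]=C/[CH:7]=[CH:5]/C(F)(F)F`

On seeing the structures, the forecaster thought of a cycloaddition in which the chlorinated furan would supply four carbons and the boron-bound enal two. The forecaster reasoned that the boron-bound aldehyde and the trifluoromethyl group would both pull electron density out of the double bond of the enal. C5 was expected to be the most electrophilic carbon, and C7 was expected to collect negative character. The forecaster inferred that C3-C5 should be the tighter of the two contacts at the saddle point, and that C9-C7 should stay clearly longer since C7 would have little drive to bond until its neighbour had done so. For the barrier, the forecaster argued that the activation by boron would be partly offset by the cost of disturbing the furan ring and by the chlorine on it. A moderate climb from the complex was therefore expected. The forecaster pictured a transition state of central position, with one bond substantially made while the furan would only begin to change.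

The names come next: partner A is `Cl[c:3]1[cH:2][cH:1][cH:9]o1`, which bears C1, C2, C3 and C9, and partner B is `F[B-](F)(F)/[O+]=C/[CH:7]=[CH:5]/C(F)(F)F`, which bears C5 and C7. As drawn, C3 carries the chlorine and C9 a hydrogen, both next to the ring oxygen of the five-membered ring, while C5 carries the trifluoromethyl group and C7 stands beside the carbonyl carbon. Two bonds form, C3-C5 and C9-C7, and the product is an oxygen-bridged bicycle. At the saddle point the reacting atoms make a ring of six, in the exo arrangement, with the aldehyde carbonyl group s-trans to the C5-C7 double bond and with boron anti.

The geometry is the opening question. The optimised saddle point has a C3-C5 distance of 1.88 Å at the transition state. The forecast of 2.12 Å for C3-C5 came out 0.24 Å too long. The second contact appears with a C9-C7 distance of 2.55 Å. For this distance, the forecast of 2.68 Å for C9-C7 came out 0.13 Å too long, which counts as a hit.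

How far each bond has come is asked in terms of bond order, and by bond order is meant the Wiberg bond order in the IAO basis, by charge the IAO charge, at B3LYP-D3(BJ)/def2-SVP. In the calculation C3-C5 stands at 62% of its change in bond order at the transition state, and C9-C7 stands at 20% of its change in bond order. Over the pair, the two forming bonds have made 41% of their change in bond order on average. On the position of the saddle point along the path, the blind forecast that the transition state would be central holds: the transition state is central.

The energy remains. A convention is needed here: what follows is electronic energy at ωB97M-V/def2-TZVP on geometries from B3LYP-D3(BJ)/def2-SVP in the gas phase wherever nothing else is named, with each barrier counted from the complex of the two partners. The product side is reached with a reaction energy in electronic energy between the minima at the two ends of the path at ωB97M-V/def2-TZVP//B3LYP-D3(BJ)/def2-SVP in the gas phase that comes to -7.7 kcal/mol. The climb to the saddle point comes out as a barrier of 16.9 kcal/mol in electronic energy above the complex of the two partners at ωB97M-V/def2-TZVP//B3LYP-D3(BJ)/def2-SVP in the gas phase. The blind forecast of 15.0 kcal/mol for the barrier in electronic energy above the complex of the two partners at ωB97M-V/def2-TZVP//B3LYP-D3(BJ)/def2-SVP in the gas phase came out 1.9 kcal/mol too low, which counts as a hit.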